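Which bonds have to be made and broken in `C/[N+:2]([CH2-:8])=[CH:3]\[C:1](C)=O.CC[C:9]#[C:5]C>>CC[C:9]1=[C:5](C)[C@@H:3]([C:1](C)=O)[N:2](C)[CH2:8]1`?

As drawn, from left to right, this step is a 1,3-dipolar cycloaddition of an azomethine ylide to an alkyne.

Two bonds form, C3-C5 and C8-C9, and as drawn none breaks. C5-C9 drops to a double bond.

What does the ylide `[CH2-:8]/[N+:2](C)=[CH:3]/[C:1](C)=O` bring to these bonds? Its three reacting atoms form the chain C8, N2, C3. C8 is a methylene end with a formal negative charge and is bonded to N2. N2 has a formal positive charge, bears a methyl group and is joined to C3 by a double bond. C3 bears one hydrogen and an acetyl group, whose carbonyl carbon is C1.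

What does the alkyne `C[C:5]#[C:9]CC` bring? C5 and C9 are the two carbons of its triple bond. C5 bears a methyl group and C9 an ethyl group.

What is new in the product `CC[C:9]1=[C:5](C)[C@@H:3]([C:1](C)=O)[N:2](C)[CH2:8]1`? A five-membered ring of N2, C3, C5, C9 and C8 now stands, and it carries no formal charges. N2 is a neutral amine nitrogen, joined to C3 by a single bond. C3 is a stereocentre.

Harmonic frequencies, geometries and energies all come from B3LYP-D3(BJ)/def2-SVP; ideal gases, 1 atm each, 298.15 K; both barriers are heights above the separated molecules; throughout this class two molecules meet at the saddle point. Three terms lead from the electronic barrier to the free energy of activation: zero-point energy, thermal enthalpy, and minus the temperature times the entropy, each as a change. A correction of +15.5 kcal/mol leads from this step's barrier of 4.1 kcal/mol in electronic energy to 19.6 kcal/mol in free energy. Taken alone the entropy term amounts to +14.7 kcal/mol; joining two freely moving molecules into one unit at the saddle point trades translation and rotation for vibration. The median of the corrections over 209 counted steps of this class is +13.2 kcal/mol; between +11.9 kcal/mol and +15.4 kcal/mol lie four of five; the step told here lies over that range. For a further step of the class: its electronic barrier plus 13.2 kcal/mol, margin 2.2 kcal/mol: enough in at least four of five counted steps. Here: 17.3 kcal/mol by the sum, 19.6 kcal/mol by the calculation: 2.3 kcal/mol apart, outside the margin.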